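`O=C(C(F)(F)F)[C:7]1=[CH:8][CH2:2][O:5][C:3](=O)[CH2:4]1`

C4-C3 and C2-O5 are the two bonds that have to break in `O=C(C(F)(F)F)[C:7]1=[CH:8][CH2:2][O:5][C:3](=O)[CH2:4]1>>O=[C:3]=[O:5].O=C(C(F)(F)F)[C:7](=[CH2:4])[CH:8]=[CH2:2]`. The step drawn here, read from left to right, is a retro-hetero-Diels-Alder loss of carbon dioxide from a 3,6-dihydro-2-pyranone to a diene. The reactant is a six-membered cyclic ester whose ring runs C3, O5, C2, C8, C7, C4. C3 is the ester carbonyl carbon, bearing an exocyclic oxygen, and O5 is the ring oxygen that joins it to the methylene carbon C2. C4 is a second methylene carbon, lying between C3 and C7. C7 and C8 share the ring's one carbon-carbon double bond; C8 bears one hydrogen, and C7 bears a carbonyl group that carries a trifluoromethyl group. No new bond joins two atoms that are unbonded in the reactant: the other changes lie in bonds already present. C4-C7 rises to a double bond, C8-C2 rises to a double bond, C7-C8 drops to a single bond and O5-C3 rises to a double bond. C3 departs as carbon dioxide, and the open chain is a diene with C4 and C2 as its methylene ends. Both barriers count from the reactant at its lowest located minimum, at B3LYP-D3(BJ)/def2-SVP in the gas phase, with geometries and harmonic frequencies of that level; in this class one molecule passes through the saddle point. At absolute zero the vibrations still hold energy, the zero-point energy; its change up to the saddle point corrects the electronic barrier. This step's barrier is 45.4 kcal/mol in electronic energy and 43.0 kcal/mol with zero-point energy: a correction of -2.4 kcal/mol. Four in five of 491 counted steps of the class show a correction from -2.8 kcal/mol to -2.1 kcal/mol, median -2.5 kcal/mol; this step's correction lies inside that range. For a further step of the class: its electronic barrier less 2.5 kcal/mol, margin 0.4 kcal/mol: enough in at least four of five counted steps. What the median correction gives here, 42.9 kcal/mol, misses the computed 43.0 kcal/mol by 0.1 kcal/mol: inside the margin.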